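Student: In `C/[CH:4]=[C:2](\C)[CH:3]=[O:8]>>C[C@@H:4]1[O:8][CH:3]=[C:2]1C`, which bonds have to be made and broken, starting from C4-O8, and what should I allow for in the barrier of a step like this one?

Tutor: Sorted by what happens to the bonds, this step stands with steps that start from one molecule, from a public data set, recomputed alike, in which likewise a carbon-oxygen bond forms, a carbon-carbon single bond becomes a double bond, a carbon-carbon double bond becomes a single bond and a carbon-oxygen double bond becomes a single bond. For the class it counts which bonds change and which of them share an atom, nothing else in the molecule; no member has more than 9 non-hydrogen atoms. Take the bonds by their labels. C4-O8 is the one new bond, and it forms between the two ends of the chain C4, C2, C3, O8. No bond breaks. C2-C4 drops to a single bond, C3-O8 drops to a single bond, and C2-C3 rises to a double bond. The reactant is an aldehyde with a carbon-carbon double bond next to its carbonyl group. C3 is the carbonyl carbon and bears one hydrogen, and O8 is the carbonyl oxygen. C2 is the inner end of the carbon-carbon double bond and bears a methyl group. C4 is the outer end and bears a methyl group and a hydrogen. As drawn, the two methyl groups stand on the same side of that double bond. New in the product is a four-membered ring with one oxygen in it, closed by C4-O8. C4 is now a stereocentre, drawn with one defined configuration, and the ring's one double bond lies between C2 and C3. Gas phase, electronic energies, barriers from the minimum at the reactant end of the path; the geometries come from B3LYP-D3(BJ)/def2-SVP. 52.6 kcal/mol at M06-2X/def2-TZVP, 50.1 kcal/mol at ωB97M-V/def2-TZVP: this step's barrier moves by -2.5 kcal/mol between the two. That move has a median of -2.5 kcal/mol in its class (123 steps computed alike) and runs from -3.0 kcal/mol to -2.0 kcal/mol in eight of ten: this step lies inside that span. In eight of ten or more of these steps the class's median, added to the barrier at M06-2X/def2-TZVP, gave the barrier at ωB97M-V/def2-TZVP to within 0.5 kcal/mol: on a next step of the class computed alike allow for that much. Two distances for this step: 2.5 kcal/mol between its barriers at M06-2X/def2-TZVP and at ωB97M-V/def2-TZVP as they stand, 0.0 kcal/mol once the median is added (50.1 kcal/mol): the latter is within the allowance. This step is itself among the 123 steps counted.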